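`N#C[C:6]1=[C:1](c2ccc(C(F)(F)F)cc2)[C@@H:4]2O[C@H:7]1[CH:5]=[CH:9]2`

A cyano group sits on C6 and an aryl ring with a para trifluoromethyl group sits on C1 in the reaction `N#C[C:6]1=[C:1](c2ccc(C(F)(F)F)cc2)[C@@H:4]2O[C@H:7]1[CH:5]=[CH:9]2>>N#C[c:6]1[c:1](-c2ccc(C(F)(F)F)cc2)[cH:4]o[cH:7]1.[CH:9]#[CH:5]`. The step drawn here, read from left to right, is a retro-Diels-Alder loss of an alkyne from a 7-oxanorbornadiene to a furan. The reactant, `N#C[C:6]1=[C:1](c2ccc(C(F)(F)F)cc2)[C@H:4]2[CH:9]=[CH:5][C@@H:7]1O2`, is a bicycle with two bridgehead carbons, C4 and C7, each bearing one hydrogen. An oxygen atom bonded to both forms the one-atom bridge. Of the two two-carbon bridges, one holds the double bond between C1 and C6, with C1 bonded to C4 and C6 bonded to C7. Neither C1 nor C6 bears a hydrogen, so the aryl-bearing carbon stands next to C4 and the cyano-bearing carbon next to C7. The other two-carbon bridge holds the double bond between C5 and C9, with C9 bonded to C4 and C5 bonded to C7; each of these two carbons bears one hydrogen and no other group. The oxygen, C4, C1, C6 and C7 make up a five-membered ring of the bicycle. Two bonds break, C4-C9 and C7-C5, and C5 and C9 leave as acetylene, `[CH:9]#[CH:5]`, in which C5-C9 rises to a triple bond. In the remaining ring, C4-C1 and C6-C7 gain double-bond character, and C1-C6 drops to a single bond. That ring is now the furan `N#C[c:6]1[cH:7]o[cH:4][c:1]1-c1ccc(C(F)(F)F)cc1`, whose oxygen is flanked by C4 and C7, each bearing its hydrogen, with the aryl ring on C1 and the cyano group on C6. The geometries come from B3LYP-D3(BJ)/def2-SVP; the barriers, electronic energies in the gas phase, count from the reactant at its lowest located minimum. -1.7 kcal/mol: by so much this step's barrier moves from B3LYP-D3(BJ)/def2-SVP, 39.4 kcal/mol, to B3LYP-D3(BJ)/def2-TZVP, 37.7 kcal/mol. That move has a median of -1.6 kcal/mol in its class (153 steps computed alike) and runs from -2.4 kcal/mol to -1.2 kcal/mol in eight of ten: this step lies inside that span. Add the class's median to a barrier at B3LYP-D3(BJ)/def2-SVP: in eight of ten or more of these steps the sum lay within 0.8 kcal/mol of the barrier at B3LYP-D3(BJ)/def2-TZVP; on a next step of the class allow for as much. For this step the sum is 37.8 kcal/mol and the barrier at B3LYP-D3(BJ)/def2-TZVP 37.7 kcal/mol: 0.1 kcal/mol apart, within the allowance.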